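A: Begin with what the forecaster had to go on. It saw the reactant `C[C@@H:4]1[C@@H:3](O)[C@:8]1(C)[C:5](=O)O`, the product `C/C(=C\O)[C@@H](C)C(=O)O`, the bonds that change, and the level and medium. It saw no energy, no length and no bond order from any calculation.

B: Then read the structures for me.

A: The reactant is a three-membered carbon ring made of C3, C4 and C8. C3 bears the hydroxyl group. C4 bears a methyl group. C8 bears a methyl group and the carboxyl carbon C5. In the product the ring is open. C3-C4 breaks, C8-C5 breaks and C4-C5 forms, so the carboxyl group moves from C8 to its neighbour C4. C8-C3 rises to a double bond, and with the hydroxyl group on C3 the product is an enol.

B: How did the forecaster get from there to a barrier?

A: The forecaster pictured the ring bond breaking with polarisation, with positive character expected on the hydroxyl-bearing carbon and negative character expected on its ring partner. It reasoned that the carboxyl carbon would then be drawn across toward the negative end. The forecaster judged that charge separation would be costly with no solvent around to support it. It thought that opening the ring would give some energy back, but it expected two sigma bonds to be partly broken at once. The forecaster concluded that the barrier would be high.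

B: And the geometry of the saddle point?

A: The forecaster expected the ring bond to be well stretched, so that the enol double bond would be partly made. It expected the new bond to the carboxyl carbon to be still long, with that carbon pictured as bridging its old and new partners. The forecaster reasoned that bond making and bond breaking would be comparably advanced and that the reaction would release no great amount of energy, so it expected a transition state midway between the two ends.

B: Now the calculation. Start with the geometry, ring bond first.

A: The reacting atoms form a ring of four atoms at the transition state. The ring bond starts as C3-C4 at 1.49 Å at the reactant end of the path, and the optimised saddle point has C3-C4 at 2.15 Å at the transition state. The forecast of 2.15 Å for C3-C4 came out exactly right, which counts as a hit.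

B: What about the new bond to the carboxyl carbon?

A: The same structure shows C4-C5 at 1.71 Å, on its way to C4-C5 at 1.52 Å at the product end of the path. On that distance, the blind forecast of 2.05 Å for C4-C5 at the transition state came out 0.34 Å too long.

B: Has the carboxyl carbon let go of C8 by then?

A: In length, C4-C5 at the transition state, 1.71 Å, is longer than C8-C5, 1.51 Å. For the bond orders a convention is needed: the bond orders are of Wiberg's kind, in the IAO basis and the charges are IAO charges, at B3LYP-D3(BJ)/def2-SVP. With it, C8-C5 stands at 13% of its change in bond order at the transition state, and C4-C5 is further along than C8-C5 at the transition state.

B: And the other two bonds on that scale?

A: C4-C5 stands at 66% of its change in bond order at the transition state, while C3-C4 stands at 60% of its change in bond order. Against the guess that bond making and bond breaking would be comparably advanced, the breaking of C8-C5 lags behind the making of C4-C5, though the ring bond nearly keeps pace. The double bond in the making appears as C8-C3 with a bond order of 1.24.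

B: Which motion carries the molecule over the top?

A: The saddle point has a single imaginary frequency of 471i cm-1, and of the stretching of the three forming and breaking bonds in the imaginary mode, C4-C5 makes up 75%.

B: How high is it?

A: The convention for the energies comes before the value: the level is ωB97M-V/def2-TZVP//B3LYP-D3(BJ)/def2-SVP in the gas phase and the energies are given in electronic energy, unless something else is named; a barrier is counted from the minimum at the reactant end of the path. The climb comes out as a barrier of 76.3 kcal/mol in electronic energy above the minimum at the reactant end of the path at ωB97M-V/def2-TZVP//B3LYP-D3(BJ)/def2-SVP in the gas phase. The blind forecast of 52.0 kcal/mol for the barrier in electronic energy above the minimum at the reactant end of the path at ωB97M-V/def2-TZVP//B3LYP-D3(BJ)/def2-SVP in the gas phase came out 24.3 kcal/mol too low.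

B: What does the far side look like?

A: Between the two ends the calculation finds a reaction energy of -4.9 kcal/mol in electronic energy between the minima at the two ends of the path at ωB97M-V/def2-TZVP//B3LYP-D3(BJ)/def2-SVP in the gas phase.

B: That leaves where the saddle point sits along the way.

A: On average the three forming and breaking bonds stand at 47% of their change in bond order at the transition state. As to its position, the blind forecast that the transition state would be central holds: this is a central transition state.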